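The bonds I have to make in `C[C:7](C)=[C:1]=O.CC(=O)N(C)[C:4]#[C:9]C(F)(F)F>>CC(=O)N(C)[C:4]1=[C:9](C(F)(F)F)[C:7](C)(C)[C:1]1=O` are C7-C9 and C1-C4. The step drawn here, read from left to right, is a [2+2] cycloaddition of a ketene with an alkyne to a cyclobutenone. On the left stand two separate molecules. The ketene `C[C:7](C)=[C:1]=O` has C1 as its central carbon, double-bonded to oxygen on one side and to C7 on the other, and C7 carries two methyl groups. The alkyne `CC(=O)N(C)[C:4]#[C:9]C(F)(F)F` has a triple bond between C4 and C9. C4 carries a nitrogen, which in turn holds a methyl group and an acetyl group, and C9 carries a trifluoromethyl group. The two ends of this alkyne differ, and each new bond joins a carbon of the ketene to a carbon of the alkyne. The pairing as drawn puts the central carbon of the ketene on the nitrogen-bearing end and the dimethyl carbon on the trifluoromethyl end. No bond between two atoms disappears outright. C7-C1 drops to a single bond, and the triple bond C4-C9 drops to a double bond. On the right stands one molecule, the cyclobutenone `CC(=O)N(C)[C:4]1=[C:9](C(F)(F)F)[C:7](C)(C)[C:1]1=O`. Its ring holds four carbons, in the order C1, C4, C9, C7. In that ring C1 is a ketone carbon and C7 is a saturated carbon, while C4 and C9 are the two ends of the ring's carbon-carbon double bond, with the amide nitrogen on one end and the trifluoromethyl group on the other.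

Throughout this class two molecules become one; energies, geometries and harmonic frequencies alike come from B3LYP-D3(BJ)/def2-SVP, gas phase; each reaction energy is the difference between the separate, relaxed molecules of the two sides: what the product side has, less what the reactant side has. For this step the calculation gives a reaction energy of -53.8 kcal/mol in electronic energy and of -49.9 kcal/mol with zero-point energy: its correction is +3.9 kcal/mol. Every vibration keeps some energy even at absolute zero, its zero-point energy, and the correction is the change of that energy; two molecules end as one, so free motion has turned into further vibrations, and the product side holds more zero-point energy. Over all 30,156 computed steps in which two molecules become one, whatever their class, none larger than 28 non-hydrogen atoms, the correction has a median of +4.5 kcal/mol, and four in five lie between +3.4 kcal/mol and +5.6 kcal/mol; where no class is known, the rule by the count of molecules serves: add 4.5 kcal/mol to the electronic reaction energy and keep a margin of 1.1 kcal/mol. That margin comes from the classes counted, most of them cycloadditions, and holds less often outside them. In this one class 108 steps are counted: median correction +3.9 kcal/mol, four fifths of them between +3.4 kcal/mol and +5.1 kcal/mol; this step lies inside that range. The reaction energy with zero-point energy of a further step of this class is estimated as its electronic reaction energy plus 3.9 kcal/mol, the margin being 1.2 kcal/mol, and at least four in five of the counted corrections lie that near the median; such a margin covers the correction alone and says nothing of how accurate either reaction energy is. On this step, by the count of molecules alone, -53.8 kcal/mol plus 4.5 kcal/mol gives -49.3 kcal/mol, which lies 0.6 kcal/mol from the computed -49.9 kcal/mol: inside the count's margin of 1.1 kcal/mol. With the class's median, -53.8 kcal/mol plus 3.9 kcal/mol, the estimate for this step, -49.9 kcal/mol, meets the computed value to the tenth; here the class's rule comes nearer.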